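How high is the barrier of this step, if one saddle point can carry so many numbers?

Let us go slowly and begin with the drawing: `O=[N+]([O-])c1cccc([C:7](=[O:8])/[CH:6]=[CH:2]\[O:9][SiH3:3])c1>>O=[N+]([O-])c1cccc(/[C:7]([O:8][SiH3:3])=[CH:6]/[CH:2]=[O:9])c1`. On the left, Si3 sits on O9, and O9 is bonded to C2. C2 is double-bonded to C6, C6 is joined to C7, and C7 carries the carbonyl oxygen O8 and the ring with the nitro group. On the right, Si3 sits on O8, and O9 is a carbonyl oxygen on C2. So the O8-Si3 bond forms and the O9-Si3 bond breaks. C2-O9 rises to a double bond, and so does C7-C6. O8-C7 drops to a single bond, and so does C6-C2.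

As drawn, from left to right, this step is a 1,5-shift of a silyl group between the two oxygens of a silyl enol ether of a 1,3-dicarbonyl compound.

The forecaster reasoned that the cis enol ether would hold O9, C2, C6, C7 and O8 in a chain ready to close onto Si3. It pictured a five-coordinate silicon bridging both oxygens. The forecaster concluded that the shift should be facile. For the two ends of the step, the forecaster reasoned that a ketone carbonyl conjugated with the ring would be more stabilized than an aldehyde carbonyl. It expected the product to lie above the reactant.

Now we need one convention: barriers are counted from the reactant at its lowest located minimum; unless something else is named they are given in electronic energy, in the gas phase, at ωB97M-V/def2-TZVP//B3LYP-D3(BJ)/def2-SVP. On that footing the calculation finds a barrier of 6.2 kcal/mol in electronic energy above the reactant at its lowest located minimum at ωB97M-V/def2-TZVP//B3LYP-D3(BJ)/def2-SVP in the gas phase. The blind forecast of 20.0 kcal/mol for the barrier in electronic energy above the reactant at its lowest located minimum at ωB97M-V/def2-TZVP//B3LYP-D3(BJ)/def2-SVP in the gas phase lies 13.8 kcal/mol over the calculated value.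

Now walk through the kinds of energy, one at a time. The first correction gives a barrier of 6.0 kcal/mol in electronic energy with zero-point energy above the reactant at its lowest located minimum at ωB97M-V/def2-TZVP//B3LYP-D3(BJ)/def2-SVP in the gas phase. Next in line stands a barrier of 5.4 kcal/mol in enthalpy above the reactant at its lowest located minimum at ωB97M-V/def2-TZVP//B3LYP-D3(BJ)/def2-SVP in the gas phase. The free energy brings a barrier of 7.3 kcal/mol in free energy (harmonic, 1 atm) above the reactant at its lowest located minimum at ωB97M-V/def2-TZVP//B3LYP-D3(BJ)/def2-SVP in the gas phase. Going from electronic energy to free energy (harmonic, 1 atm) at B3LYP-D3(BJ)/def2-SVP in the gas phase raises the barrier, counted from the reactant at its lowest located minimum, by 1.1 kcal/mol. A different treatment of the soft vibrations leaves a barrier of 6.7 kcal/mol in free energy (low modes after Grimme, 1 atm) above the reactant at its lowest located minimum at ωB97M-V/def2-TZVP//B3LYP-D3(BJ)/def2-SVP in the gas phase.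

The standard state tells which reference concentration of a dissolved species a free energy refers to. With the molar standard state the saddle point stands at a barrier of 7.3 kcal/mol in free energy (harmonic, 1 M) above the reactant at its lowest located minimum at ωB97M-V/def2-TZVP//B3LYP-D3(BJ)/def2-SVP in the gas phase. Its counterpart is a barrier of 6.7 kcal/mol in free energy (low modes after Grimme, 1 M) above the reactant at its lowest located minimum at ωB97M-V/def2-TZVP//B3LYP-D3(BJ)/def2-SVP in the gas phase.

Now change the level of theory and leave the atoms where they are. Keeping the structures of the saddle point and of the minima on both sides as B3LYP-D3(BJ)/def2-SVP gave them, the barrier in electronic energy above the reactant at its lowest located minimum in the gas phase is 6.0 kcal/mol at B3LYP-D3(BJ)/def2-SVP, 7.0 kcal/mol at M06-2X/def2-TZVP, 4.7 kcal/mol at PBE0-D3(BJ)/def2-SVP, 7.8 kcal/mol at ωB97X-D/6-311+G(d,p) and 6.2 kcal/mol at ωB97M-V/def2-TZVP. Set against B3LYP-D3(BJ)/def2-SVP, PBE0-D3(BJ)/def2-SVP//B3LYP-D3(BJ)/def2-SVP lowers the barrier, counted from the reactant at its lowest located minimum, by 1.3 kcal/mol, both in electronic energy in the gas phase. Likewise, set against B3LYP-D3(BJ)/def2-SVP, ωB97X-D/6-311+G(d,p)//B3LYP-D3(BJ)/def2-SVP raises the barrier, counted from the reactant at its lowest located minimum, by 1.8 kcal/mol, both in electronic energy in the gas phase.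

Last comes where the step leads. The path ends with a 1.6 kcal/mol reaction energy in electronic energy between the minima at the two ends of the path at ωB97M-V/def2-TZVP//B3LYP-D3(BJ)/def2-SVP in the gas phase. The geometry's own level has a 1.2 kcal/mol reaction energy in electronic energy between the minima at the two ends of the path at B3LYP-D3(BJ)/def2-SVP in the gas phase. The two sides show a 1.6 kcal/mol reaction energy in electronic energy between the separate, relaxed molecules of the two sides at ωB97M-V/def2-TZVP//B3LYP-D3(BJ)/def2-SVP in the gas phase. The blind forecast of 3.0 kcal/mol for the reaction energy in electronic energy between the separate, relaxed molecules of the two sides at ωB97M-V/def2-TZVP//B3LYP-D3(BJ)/def2-SVP in the gas phase lies 1.4 kcal/mol over the calculated value and counts as a hit.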